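Reacting atoms and their groups, straight off the drawing: `O=[C:9]1[O:5][C@@H:3]2[CH:2]=[CH:8][C@@:10]1(F)[CH:6]=[C:7]2c1ncco1>>O=[C:9]=[O:5].F[c:10]1[cH:8][cH:2][cH:3][c:7](-c2ncco2)[cH:6]1`. As drawn, from left to right, this step is a retro-Diels-Alder loss of carbon dioxide from the bicyclic adduct of a 2-pyrone and an alkyne. C10 is a bridgehead carbon with fluorine on it, and it is also bonded to the lactone carbonyl carbon C9 and to the alkene carbons C8 and C6. C3, the other bridgehead, carries one hydrogen and is bonded to the lactone oxygen O5, to C2 and to C7. Next to C3, C7 bears an oxazole ring, joined through the oxazole carbon that lies between its nitrogen and oxygen. Three two-atom links span the bridgeheads: C9 with O5, C2 with C8 as a double bond, and C6 with C7 as a double bond. From left to right, C10-C9 breaks and C3-O5 breaks. The link of C9 and O5 leaves with the carbonyl oxygen as carbon dioxide, and O5-C9 rises to a double bond. The six carbons C10, C8, C2, C3, C7 and C6 make up the benzene ring of the product. In that ring C10-C8, C10-C6, C2-C3 and C3-C7 gain double-bond character, while C8-C2 and C6-C7, drawn double in the reactant, become ring bonds of the benzene. The fluorine on C10 and the oxazole ring on C7 stand meta in the product, with C6 as the one ring carbon between them. The structures are the gas-phase ones throughout, and a solvent model is laid on them in single-point calculations; each barrier stands above the reactant at its lowest located minimum; one level serves throughout, B3LYP-D3(BJ)/def2-SVP, and the energies are electronic. From the gas phase to a conductor-like polarizable continuum model of acetonitrile this step's barrier goes from 14.2 kcal/mol to 13.7 kcal/mol, a shift of -0.5 kcal/mol with the change of medium. Across the 367 steps counted in this class, the same change of medium shifts the barrier by -1.0 kcal/mol in the median, and by -1.8 kcal/mol to -0.2 kcal/mol in eight of ten; this step is one of the counted; it lies within that span. When a further step of the class is taken up, its barrier in the gas phase less 1.0 kcal/mol stands for the one in the conductor-like model of acetonitrile; the margin that goes with the estimate is 0.8 kcal/mol, the span's greatest distance from the median; the margin is on the shift alone, not on how true the continuum model is; with 0.8 kcal/mol of margin on 1.0 kcal/mol, eight cases of ten share the sign of the shift, while its size runs from -1.8 kcal/mol to -0.2 kcal/mol. Taking this step as the case, 14.2 kcal/mol less 1.0 kcal/mol is 13.2 kcal/mol, and the calculation in the conductor-like model of acetonitrile has 13.7 kcal/mol; the two lie 0.5 kcal/mol apart, inside the margin; the barrier in the gas phase, left as it is, lies just as far from the value computed in the conductor-like model of acetonitrile, 0.5 kcal/mol.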